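The hydrogen member: `C[C:7](=[O:3])/[CH:5]=[CH:6]\[O:2][CH:4]=O>>C/[C:7]([O:3][CH:4]=O)=[CH:5]/[CH:6]=[O:2]`. The 4-bromophenyl member: `C[C:7](=[O:3])/[CH:5]=[CH:6]\[O:2][C:4](=O)c1ccc(Br)cc1>>C/[C:7]([O:3][C:4](=O)c1ccc(Br)cc1)=[CH:5]/[CH:6]=[O:2]`. Taken from left to right as drawn, each of the two reactions is a 1,5-shift of an acyl group between the two oxygens of an enol ester of a 1,3-dicarbonyl compound.

One swap separates the two structures: the hydrogen member has a hydrogen on C4, and the 4-bromophenyl member has a 4-bromophenyl group there. On the left-hand side of each reaction stands an enol ester with a ketone end. C7 carries a methyl group and is double-bonded to O3, C5 and C6 share a double bond, and O2 on C6 links to the acyl carbon C4. On the right-hand side stands an isomeric enol ester with an aldehyde end. The acyl carbon C4 is now bonded to O3, C7 keeps its methyl group, and O2 is the aldehyde oxygen on C6.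

The bond changes are the same for both members. The O3-C4 bond forms and the O2-C4 bond breaks. C7-C5 rises to a double bond, and so does C6-O2. O3-C7 drops to a single bond, and so does C5-C6.

The group that differs is bonded directly to C4 on both sides, and C4 is an atom whose bonds change, as the shared end of O3-C4 and O2-C4. In the 4-bromophenyl member, the ring carbon bonded to C4 stands next to that atom. The bromine stands on the ring carbon opposite that one.

Structures are not part of the comparison: reactants and products are the gas-phase ones in both media; neither the kind of energy nor the level changes: each number is an electronic reaction energy at B3LYP-D3(BJ)/def2-SVP; lower means further towards the negative; at 1.0 kcal/mol or less apart, two reaction energies are too close to call; right-hand side less left-hand side, taken between the reactant and the product, each at its lowest located minimum: that is either member's reaction energy.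

Taken in the gas phase, the reaction energy is 2.7 kcal/mol in the hydrogen member's case and 3.5 kcal/mol in the 4-bromophenyl member's; neither is named as the lower, since 0.8 kcal/mol is too close to call.

For the reaction energy in a conductor-like polarizable continuum model of toluene the calculation returns 2.6 kcal/mol for the hydrogen member and 3.9 kcal/mol for the 4-bromophenyl member; the hydrogen member's reaction energy is the lower of the two, by 1.3 kcal/mol.

The difference, the 4-bromophenyl member's reaction energy less the hydrogen member's, is what a formal exchange would cost or give: the 4-bromophenyl member's reaction forwards together with the hydrogen member's backwards.

Between the gas phase and the conductor-like model of toluene the shifts in reaction energy are -0.1 kcal/mol for the hydrogen member, +0.4 kcal/mol for the 4-bromophenyl member; the difference was +0.8 kcal/mol and becomes +1.3 kcal/mol: a change of 0.5 kcal/mol.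

From 222 reactions of this class 292 pairs were formed and counted: a pair's difference changes by a median of 0.2 kcal/mol, against 0.1 kcal/mol for a reaction energy alone, both as sizes; in eight pairs out of ten the change is 0.4 kcal/mol or less; a lower member is named in the gas phase in 76 pairs; in the conductor-like model of toluene that member stays lower in 63, gives way in none, and the call is too close in 13; this pair is one of the pairs counted for the class.

For one more pair from the class, take the difference as it stands in the gas phase and use that value in the conductor-like model of toluene: eight pairs out of ten stay within 0.4 kcal/mol; in 63 of the 76 ranked pairs the lower member stays the same; for a single reaction energy the median shift, 0.1 kcal/mol, is not above the 0.2 kcal/mol by which a difference changes; whether the continuum model is right in itself, these counts do not say.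

This pair: a change of 0.5 kcal/mol in the difference, outside the 0.4 kcal/mol that covers eight pairs in ten; and a ranking is possible in the conductor-like model of toluene (the hydrogen member lower) but not in the gas phase.

How often such an estimate holds was counted on some computed cases of the class; for further cases it may hold less often.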